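Student: How close can somebody come to this transition state who has only the drawn structures to go on?

Let us begin with what the forecaster could see, and what not. It had the reactant `C[C:1](C)=[CH:5][C:7](=[O:6])[NH:9]O` and the product `C[C:1](C)([CH:5]=[C:7]=[O:6])[NH:9]O`, the list of bonds that change, and the question. It had no number from any calculation. The drawings say this: N9, which carries a hydroxyl group, is bonded to the carbonyl carbon C7 in the reactant and to C1 in the product. C1 bears two methyl groups. The N9-C1 bond forms and the N9-C7 bond breaks. The atoms N9, C7, C5 and C1 make up a ring of four atoms at the transition state, the C1-C5 double bond becomes a single bond in the product, and C7 ends as the middle carbon of a cumulated unit with C5 and O6.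

From this the forecaster reasoned toward a barrier. It reasoned that a shift of nitrogen across three carbons through a four-membered arrangement should lack smooth orbital overlap and should force awkward angles. The forecaster argued that the reactant would give up the delocalization of the nitrogen lone pair into the carbonyl group, and that it would also give up the conjugation of the alkene with that carbonyl group. The forecaster thought that the two methyl groups on C1 would make the approach of N9 harder, and that the hydroxyl group on N9 would weaken it as a migrating nucleophile. All of this should, in the forecaster's view, make the climb a costly one.

On the look of the saddle point, the forecaster judged that the product would lie above the reactant, so it expected a late transition state. It pictured the new bond to C1 as already fairly short, and it pictured the old bond to C7 as stretched but still engaged.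

Now to the calculation, geometry before energy. The saddle point has N9-C1 at 1.96 Å and N9-C7 at 1.52 Å at the transition state. For scale, the calculation gives an N9-C1 distance of 1.48 Å at the product end of the path and an N9-C7 distance of 1.38 Å at the reactant end of the path. The motion across the saddle point belongs to a single imaginary frequency of 370i cm-1, and of the stretching of the two forming and breaking bonds in the imaginary mode, N9-C1 makes up 95%.

How far has each bond changed? A word on terms: by bond order is meant the Wiberg bond order in the IAO basis, by charge the IAO charge, at B3LYP-D3(BJ)/def2-SVP. The calculation gives an N9-C1 bond order of 0.49 at the transition state and an N9-C7 bond order of 0.86. In terms of progress, N9-C1 stands at 49% of its change in bond order, while N9-C7 stands at 28% of its change in bond order. As for the sequence, along the path N9-C1 changes before N9-C7. As for the form of the path, the path runs in two stages through a single transition state, with no minimum between them. The carbon skeleton at the same point shows a C1-C5 bond order of 1.22 at the transition state and a C7-C5 bond order of 1.36.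

The forecaster also thought that the methyl groups might steady some positive character on C1. The calculation gives a charge of 0.07 e on C1 at the reactant end of the path and a charge of 0.20 e on C1 at the transition state.

The reasoning now needs energies, and the convention is this: what follows is electronic energy at M06-2X/def2-TZVP on geometries from B3LYP-D3(BJ)/def2-SVP in the gas phase wherever nothing else is named, with each barrier counted from the minimum at the reactant end of the path. The calculation gives a barrier of 50.5 kcal/mol in electronic energy above the minimum at the reactant end of the path at M06-2X/def2-TZVP//B3LYP-D3(BJ)/def2-SVP in the gas phase. Between the two ends it gives a reaction energy of 17.0 kcal/mol in electronic energy between the minima at the two ends of the path at M06-2X/def2-TZVP//B3LYP-D3(BJ)/def2-SVP in the gas phase. What do the other methods say about the height? On this one geometry the barrier in electronic energy above the minimum at the reactant end of the path in the gas phase comes to 49.0 kcal/mol at B3LYP-D3(BJ)/def2-SVP, 49.0 kcal/mol at ωB97M-V/def2-TZVP and 50.5 kcal/mol at M06-2X/def2-TZVP.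

That leaves the verdicts, item by item. On the barrier: the blind forecast of 52.0 kcal/mol for the barrier in electronic energy above the minimum at the reactant end of the path at M06-2X/def2-TZVP//B3LYP-D3(BJ)/def2-SVP in the gas phase came out 1.5 kcal/mol too high, which counts as a hit. On the forming bond: the blind forecast of 2.10 Å for N9-C1 at the transition state came out 0.14 Å too long, which counts as a hit. On the breaking bond: the forecast of 1.95 Å for N9-C7 came out 0.43 Å too long. On the position of the saddle point along the path: the blind forecast that the transition state would be late does not hold: the saddle point is early.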